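`O=[N+]([O-])c1ccc([C@@H:9]2[CH:2]=[CH:1][CH2:5][CH:10]=[CH:8]2)cc1`

A para-nitrophenyl group sits on C9, a ring carbon that also bears H9, and the opposite ring carbon C5 is a methylene carbon bearing H5 and one unnamed hydrogen: `O=[N+]([O-])c1ccc([C@@H:9]2[CH:2]=[CH:1][CH2:5][CH:10]=[CH:8]2)cc1>>O=[N+]([O-])c1ccc(-[c:9]2[cH:2][cH:1][cH:5][cH:10][cH:8]2)cc1.[H][H]`. As drawn, from left to right, this step is a loss of dihydrogen from a cyclohexa-1,4-diene to an arene. The reactant consists of two rings joined by one carbon-carbon bond. One is a benzene ring that carries the nitro group para to the point of attachment; the nitro nitrogen bears a formal positive charge and one of its oxygens a formal negative charge. The other is a six-membered ring of C9, C2, C1, C5, C10 and C8, with double bonds C2-C1 and C10-C8. Both reacting carbons, C9 and C5, are saturated, and each stands between the two alkene units: C9 is bonded to C2 and C8, C5 to C1 and C10. Two carbons lie between C9 and C5 along either path round the ring. C2, C1, C10 and C8 each bear one hydrogen. Three of the changes concern hydrogen: H9-C9 breaks, C5-H5 breaks and H9-H5 forms, so the two named hydrogens leave as dihydrogen. The four ring bonds C9-C2, C9-C8, C1-C5 and C5-C10, drawn single in the reactant, gain double-bond character. C2-C1 and C10-C8, drawn double in the reactant, go down in bond order. The bond from C9 to the nitrophenyl ring stands on both sides of the reaction, as does the nitro group. The product has a new benzene ring in place of the diene ring; C9 now bears the nitrophenyl group as its one substituent, and C5 bears one hydrogen. Barriers from the reactant at its lowest located minimum, in electronic energy, in the gas phase, on geometries optimised at B3LYP-D3(BJ)/def2-SVP. At B3LYP-D3(BJ)/def2-SVP this step's barrier is 45.5 kcal/mol, at ωB97M-V/def2-TZVP 48.9 kcal/mol: a move by +3.4 kcal/mol. Among the 73 steps of its class computed alike the median move is +3.6 kcal/mol; between +3.2 kcal/mol and +4.0 kcal/mol lie eight of ten: this step lies inside that span. Add the class's median to a barrier at B3LYP-D3(BJ)/def2-SVP: in eight of ten or more of these steps the sum lay within 0.4 kcal/mol of the barrier at ωB97M-V/def2-TZVP; on a next step of the class allow for as much. On this step itself 45.5 kcal/mol with the median added gives 49.1 kcal/mol, 0.2 kcal/mol from the 48.9 kcal/mol at ωB97M-V/def2-TZVP: within that allowance.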